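A quaternary carbon bearing a methyl group, two imine carbons and a methoxymethyl group stands at the centre of the reactant in `[H]/N=C\[C:2](C)(/[CH:3]=N/[H])[CH2:6][O:1]C>>[H]/N=C\[C:2](C)=[CH2:6].[H]/N=[CH:3]/[O:1]C`. Sorted by what happens to the bonds, this step stands with steps that start from one molecule, from two public data sets, recomputed at one level, in which likewise a carbon-oxygen bond forms, a carbon-carbon bond breaks, a carbon-oxygen bond breaks and a carbon-carbon single bond becomes a double bond. For the class it counts which bonds change and which of them share an atom, nothing else in the molecule; no member has more than 10 non-hydrogen atoms. The reactant, `[H]/N=C\[C:2](C)(/[CH:3]=N/[H])[CH2:6][O:1]C`, is a single open-chain molecule with one ether oxygen and two imine groups, and each of these groups has one hydrogen on carbon and one on nitrogen. C2 is the quaternary centre. Two of its four substituents are reacting atoms: C3, the carbon of one imine group, and C6, a methylene carbon. The other two, a methyl group and the second imine group, carry no label. C3 bears one hydrogen and a double bond to nitrogen. C6 bears two hydrogens and O1. O1 is the ether oxygen, bonded to C6 on one side and to a methyl group on the other. The reacting atoms make up an unbranched chain in the order C3, C2, C6, O1, and its two ends are unbonded in the reactant. C3-O1 forms between those ends. C3-C2 breaks, O1-C6 breaks, and C2-C6 rises to a double bond. At the saddle point the reacting atoms form a ring of four atoms. Two molecules result. In `[H]/N=C\[C:2](=[CH2:6])C`, C2 bears the methyl group and the remaining imine group and is doubly bonded to the methylene carbon C6. In `[H]/N=[CH:3]/[O:1]C`, C3 bears its hydrogen, its double bond to nitrogen and the methoxy oxygen O1. B3LYP-D3(BJ)/def2-SVP for energies, geometries and harmonic frequencies alike, an ideal gas at 298.15 K and 1 atm; in this class one molecule passes through the saddle point, and barriers count from the minimum at the reactant end of the path. Zero-point energy, thermal enthalpy and entropy all change on the way up; the first two changes, and minus the temperature times the third, make the electronic barrier a free energy of activation. This step has an electronic barrier of 65.6 kcal/mol; in free energy it stands at 63.4 kcal/mol: a correction of -2.2 kcal/mol. In the 325 steps counted for this class the median correction is -2.8 kcal/mol, four in five from -4.6 kcal/mol to -1.5 kcal/mol; this step's correction lies inside that range. A margin of 1.8 kcal/mol around the electronic barrier less 2.8 kcal/mol took in at least four in five of these steps: keep it for a further step. Tried on this step: 65.6 kcal/mol with 2.8 kcal/mol taken off comes to 62.8 kcal/mol; the calculation gives 63.4 kcal/mol: 0.6 kcal/mol off, inside the margin.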